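What stands on the reacting atoms before anything is computed? In the diene `C1C[C:4]([CH:3]=[CH2:5])=[CH:7]C1`, C4 and C7 are neighbouring carbons of a five-membered ring, joined by a double bond, and C4 also carries the vinyl group C3-C5. C7 bears a ring methylene and one hydrogen, while C5 is a bare methylene end. The dienophile `O=C[CH:8]=[CH2:2]` has the aldehyde group on C8, and C2 is its methylene end.

What can these two do with each other? Either end of the dienophile can meet either end of the diene. Paths 1 and 2 join C5 to C2 and C7 to C8. Paths 3 and 4 join C5 to C8 and C7 to C2. On every path two bonds form, C3-C4 rises to a double bond, and C5-C3, C4-C7 and the bond between C8 and C2 each drop to a single bond. The reacting atoms form a ring of six atoms at all four transition states, all of them with the aldehyde's carbonyl group s-cis to the C8-C2 double bond. Each pairing comes in two shapes: path 1 is endo and path 2 exo, path 3 is endo and path 4 exo. Paths 1 and 2 end in `O=C[C@@H]1CCC=C2CCC[C@@H]21` and `O=C[C@@H]1CCC=C2CCC[C@H]21`, and paths 3 and 4 in `O=C[C@H]1CC=C2CCC[C@H]2C1` and `O=C[C@@H]1CC=C2CCC[C@H]2C1`.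

What would one expect from the structures alone? The forecaster reasoned that the diene should be electron rich and the dienophile electron poor. It reasoned that the ring substitution at C4 and C7 would push the largest orbital coefficient of the diene onto C7. It expected the largest coefficient of the dienophile on C2. The forecaster mistakenly argued that the pairing of paths 1 and 2 would match large with large and small with small, though on the forecaster's own coefficients it is the other pairing, joining C7 to C2, that does so. Following that mistake, it judged that paths 3 and 4 would mismatch the coefficients and should have the higher barriers. The forecaster expected that the endo form would have the lower barrier in each pairing. The forecaster expected that the barriers would rise from path 1 through path 2 and path 3 to path 4.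

The level is ωB97M-V/def2-TZVP//B3LYP-D3(BJ)/def2-SVP in the gas phase and the energies are given in electronic energy, unless something else is named; a barrier is counted from the separated molecules. The four barriers: the blind forecast that the barriers would rise in the order path 1, path 2, path 3 and path 4 does not hold: in rising order of the barrier in electronic energy above the separated molecules at ωB97M-V/def2-TZVP//B3LYP-D3(BJ)/def2-SVP in the gas phase: path 3, 14.5 kcal/mol, and path 1, 14.7 kcal/mol, about the same; path 2, 16.8 kcal/mol, and path 4, 17.6 kcal/mol, about the same.

How close are path 1 and path 3? The barrier in electronic energy above the separated molecules at ωB97M-V/def2-TZVP//B3LYP-D3(BJ)/def2-SVP in the gas phase of path 1 and that of path 3 lie 0.2 kcal/mol apart, which counts as about the same. Path 3 and path 1 lie too close to name a winner. And how do the remaining two stand against path 3? The barrier in electronic energy above the separated molecules at ωB97M-V/def2-TZVP//B3LYP-D3(BJ)/def2-SVP in the gas phase of path 2 lies 2.3 kcal/mol above that of path 3. The barrier in electronic energy above the separated molecules at ωB97M-V/def2-TZVP//B3LYP-D3(BJ)/def2-SVP in the gas phase of path 4 lies 3.1 kcal/mol above that of path 3.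

Do the two new bonds grow evenly on the way up? Lengths and bond orders can answer that, and the bond orders are of Wiberg's kind, in the IAO basis, at B3LYP-D3(BJ)/def2-SVP. Begin with path 4, exo, with C5-C8 and C7-C2 as its new bonds. C7-C2 at the transition state of path 4, 2.05 Å, is shorter than C5-C8, 2.51 Å, and at the transition state of path 4, C7-C2 is further along than C5-C8. The optimised structure has a synchronicity of 0.70 at the transition state of path 4, and the two forming bonds have made 36% of their change in bond order on average at the transition state of path 4.

Does the other pairing look any different? Path 2, also exo, has C5-C2 and C7-C8 as its new bonds. C5-C2 at the transition state of path 2, 2.06 Å, is shorter than C7-C8, 2.57 Å, and C5-C2 is further along than C7-C8 at the transition state of path 2. This saddle point has a synchronicity of 0.66 at the transition state of path 2, and the two forming bonds have made 34% of their change in bond order on average at the transition state of path 2.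

What does the endo shape of that pairing show? C7-C8 at the transition state of path 1, 2.63 Å, is longer than C5-C2, 2.03 Å, and at the transition state of path 1, C5-C2 is further along than C7-C8. Path 1 has a synchronicity of 0.57 at the transition state of path 1, and the two forming bonds have made 33% of their change in bond order on average at the transition state of path 1.

The endo shape of the remaining pairing is still open. C5-C8 at the transition state of path 3, 2.56 Å, is longer than C7-C2, 2.06 Å, and at the transition state of path 3, C5-C8 is less advanced than C7-C2. Path 3 has a synchronicity of 0.63 at the transition state of path 3, and the two forming bonds have made 34% of their change in bond order on average at the transition state of path 3.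

Where on the way from start to product do these saddle points stand? The transition state is early in all four paths.

Do the heights depend on the energy method? The method used for the geometries supplies a second set. Path 4 comes to a barrier of 10.6 kcal/mol in electronic energy above the separated molecules at B3LYP-D3(BJ)/def2-SVP in the gas phase on path 4. Path 2 comes to a barrier of 9.2 kcal/mol in electronic energy above the separated molecules at B3LYP-D3(BJ)/def2-SVP in the gas phase on path 2. Path 1 comes to a barrier of 6.9 kcal/mol in electronic energy above the separated molecules at B3LYP-D3(BJ)/def2-SVP in the gas phase on path 1. Path 3 comes to a barrier of 7.5 kcal/mol in electronic energy above the separated molecules at B3LYP-D3(BJ)/def2-SVP in the gas phase on path 3.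

And the products, how do they stand against the separated molecules? In rising order of the reaction energy in electronic energy between the separate, relaxed molecules of the two sides at ωB97M-V/def2-TZVP//B3LYP-D3(BJ)/def2-SVP in the gas phase: path 3, -43.6 kcal/mol, and path 4, -43.5 kcal/mol, and path 2, -43.2 kcal/mol, about the same; path 1, -41.7 kcal/mol.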